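`O=[C:4]=[CH:1]F.CCOC[CH:2]=[O:8]>>CCOC[C@@H:2]1[C@H:1](F)[C:4](=O)[O:8]1`

`O=[C:4]=[CH:1]Cl.CCOC[CH:2]=[O:8]>>CCOC[C@@H:2]1[C@H:1](Cl)[C:4](=O)[O:8]1`

One class holds both reactions shown: taken from left to right as drawn, either one is a [2+2] cycloaddition of a ketene with a carbonyl compound to a beta-lactone.

Both the fluoro member and the chloro member use the same aldehyde, ethoxyacetaldehyde, with C2 as its carbonyl carbon and O8 as its carbonyl oxygen. On the left-hand side of each reaction stand two separate molecules: that aldehyde and a ketene, whose central carbon C4 is double-bonded to its own oxygen and to C1. On the right-hand side stands one molecule, the beta-lactone. Its ring has four members. The right-hand side has two bonds that the left-hand side lacks: C1-C2, joining the end carbon of the ketene to the old aldehyde carbon, and C4-O8, joining the central carbon of the ketene to the old aldehyde oxygen. C1-C4 drops to a single bond, and C2-O8 drops to a single bond. The one group that is changed is the halogen on the ketene: fluoro in the fluoro member, chloro in the chloro member. On the left-hand side it sits on C1, the ketene carbon that carries one hydrogen. On the right-hand side it sits on C1 as well, now a ring carbon bonded to C2 and C4. On both sides, then, the group stands directly on an atom whose bonds change.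

A reaction energy is, for both members, the difference between the separate, relaxed molecules of the two sides, left-hand side subtracted from right-hand side; the four numbers rest on the structures optimised at B3LYP-D3(BJ)/def2-SVP; the four reaction energies are electronic energies, computed for the gas phase; lower means more negative or less positive, and a lower member is named only where the two differ by more than 1.0 kcal/mol. At M06-2X/def2-TZVP the fluoro member shows a reaction energy of -44.5 kcal/mol, the chloro member one of -37.0 kcal/mol; the fluoro member's reaction energy is the lower of the two, by 7.5 kcal/mol. The reaction energies at ωB97M-V/def2-TZVP are -45.5 kcal/mol (the fluoro member) and -38.0 kcal/mol (the chloro member); the fluoro member's reaction energy is the lower of the two, by 7.5 kcal/mol. The chloro member's reaction energy less the fluoro member's equals the energy of an exchange on paper, in which the chloro member's reaction runs forwards and the fluoro member's backwards. On going from M06-2X/def2-TZVP to ωB97M-V/def2-TZVP the reaction energy of the fluoro member shifts by -1.0 kcal/mol, the one of the chloro member by -1.0 kcal/mol; the difference is +7.5 kcal/mol both times: unchanged to the tenth. For this class the count runs over 461 pairs, which draw on 357 reactions: 0.3 kcal/mol is the median size of a difference's change, 1.6 kcal/mol that of a reaction energy's shift; in eight pairs out of ten the change is 0.5 kcal/mol or less; of 388 pairs with a lower member at M06-2X/def2-TZVP, that member is still the lower at ωB97M-V/def2-TZVP in 384, the other one in none, and the call is too close in 4; that count includes this pair. If the pair is a new one of this class, the difference at M06-2X/def2-TZVP serves as the estimate at ωB97M-V/def2-TZVP, to within 0.5 kcal/mol eight times out of ten; the ranking is kept in 384 of 388 ranked pairs; single reaction energies are shifted at least twice as much, 1.6 kcal/mol against 0.3 kcal/mol in the median; whether either level is right in itself, these counts do not say. The rule holds exactly here: the difference is the same to the tenth at both settings; and the fluoro member keeps the lower reaction energy from M06-2X/def2-TZVP to ωB97M-V/def2-TZVP.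

How often such an estimate holds was counted on some computed cases of the class; for further cases it may hold less often.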